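`N#Cc1ccc([N:4]=[N+:3]=[N-:9])cc1.C1[CH:5]=[CH:7]1`

Two bonds have to be made: N4-C5 forms and N9-C7 forms. No bond is marked as breaking. That much can be read from the structures, `N#Cc1ccc([N:4]=[N+:3]=[N-:9])cc1` and `C1[CH:5]=[CH:7]1` on one side and `N#Cc1ccc([N:4]2[N:3]=[N:9][C@@H:7]3C[C@H:5]23)cc1` on the other. N4 carries the aryl ring with its cyano group, N9 is the far end of the azide chain, and N3 lies between them. C5 and C7 are the two doubly bonded carbons of a three-membered ring. In the product N3-N4 drops to a single bond, as does C5-C7, and the three-membered ring is still there, now sharing the latter bond with a new five-membered ring.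

What does the saddle point look like? The reacting atoms N4, N3, N9, C7 and C5 form a ring of five atoms there. Its geometry, and those of the minima on both sides, were optimised at B3LYP-D3(BJ)/def2-SVP in the gas phase; every other level enters as a single point on those geometries.

Before any height is quoted, a sceptic asks what kind of number it is and from where it is counted. Here what follows is electronic energy at B3LYP-D3(BJ)/def2-SVP in the gas phase wherever nothing else is named, with each barrier counted from the separated molecules.

How does the barrier of this one step differ when another level is taken? Begin with the level that keeps the same family name. Set against B3LYP-D3(BJ)/def2-SVP, B3LYP/6-31G(d)//B3LYP-D3(BJ)/def2-SVP raises the barrier, counted from the separated molecules, by 4.3 kcal/mol, both in electronic energy in the gas phase. What of the next level, with a triple-zeta basis set? Set against B3LYP-D3(BJ)/def2-SVP, PBE0-D3(BJ)/def2-TZVP//B3LYP-D3(BJ)/def2-SVP raises the barrier, counted from the separated molecules, by 2.4 kcal/mol, both in electronic energy in the gas phase. Then comes the Minnesota level. Set against B3LYP-D3(BJ)/def2-SVP, M06-2X/def2-TZVP//B3LYP-D3(BJ)/def2-SVP raises the barrier, counted from the separated molecules, by 7.8 kcal/mol, both in electronic energy in the gas phase. Two range-separated levels remain. Set against B3LYP-D3(BJ)/def2-SVP, ωB97X-D/def2-TZVP//B3LYP-D3(BJ)/def2-SVP raises the barrier, counted from the separated molecules, by 7.0 kcal/mol, both in electronic energy in the gas phase. For the other of the pair, set against B3LYP-D3(BJ)/def2-SVP, ωB97M-V/def2-TZVP//B3LYP-D3(BJ)/def2-SVP raises the barrier, counted from the separated molecules, by 5.5 kcal/mol, both in electronic energy in the gas phase.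

Which heights stand behind these differences? For the geometry's own level the calculation finds a barrier in electronic energy above the separated molecules at B3LYP-D3(BJ)/def2-SVP in the gas phase that comes to 8.2 kcal/mol. Next in the same order stands a barrier in electronic energy above the separated molecules at B3LYP/6-31G(d)//B3LYP-D3(BJ)/def2-SVP in the gas phase that comes to 12.6 kcal/mol. The third entry is a barrier in electronic energy above the separated molecules at PBE0-D3(BJ)/def2-TZVP//B3LYP-D3(BJ)/def2-SVP in the gas phase that comes to 10.6 kcal/mol. The fourth entry is a barrier in electronic energy above the separated molecules at M06-2X/def2-TZVP//B3LYP-D3(BJ)/def2-SVP in the gas phase that comes to 16.0 kcal/mol. The first of the last pair has a barrier in electronic energy above the separated molecules at ωB97X-D/def2-TZVP//B3LYP-D3(BJ)/def2-SVP in the gas phase that comes to 15.3 kcal/mol. The series closes with a barrier in electronic energy above the separated molecules at ωB97M-V/def2-TZVP//B3LYP-D3(BJ)/def2-SVP in the gas phase that comes to 13.7 kcal/mol.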